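What does this step do to the adduct, and what can be said of its barrier?

Start with the groups on the reacting atoms in `FC(F)(F)[N+:4]([BH3-:6])=[CH2:5]>>FC(F)(F)[N:4]([BH2:6])[CH3:5]`. N4 carries a trifluoromethyl group, a double bond to C5 and a single bond to B6, and it bears the positive formal charge. C5 is a methylene end. B6 holds three hydrogens, H6 among them, and bears the negative formal charge.

The step drawn here, read from left to right, is a hydride shift from boron to carbon in the Lewis adduct of a borane and an imine. The step starts from the Lewis adduct of the borane and the imine, and the B-N bond stays; the saddle point and the path are computed here for that adduct alone, in the gas phase.

Now the bonds. The B6-H6 bond breaks and the H6-C5 bond forms: H6 passes from B6 to C5. The C5-N4 bond drops to a single bond. In the product C5 is a methyl carbon, B6 holds two hydrogens, and neither N4 nor B6 bears a formal charge.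

The barriers told here are electronic energies, all at B3LYP-D3(BJ)/def2-SVP; every barrier is taken from the reactant at its lowest located minimum; the geometries are those optimised in the gas phase, and a solvent model enters by single-point energies on them. This step's barrier stands at 21.5 kcal/mol in the gas phase and at 24.4 kcal/mol in a conductor-like polarizable continuum model of acetonitrile; that makes a shift of +2.9 kcal/mol. Taking the 108 counted steps of the class together, the median shift of the barrier is +2.7 kcal/mol; eight of ten lie between +1.9 kcal/mol and +3.3 kcal/mol; this step, itself counted, lies within that span. Should a further step of the class come up, the barrier in the conductor-like model of acetonitrile is estimated as the one in the gas phase plus 2.7 kcal/mol; the margin that goes with the estimate is 0.8 kcal/mol, the farthest that the span runs from its median; the margin tells how well the one medium's barrier can stand in for the other's, nothing on the continuum model's accuracy. With this step's own numbers the rule reads 21.5 kcal/mol plus 2.7 kcal/mol, or 24.2 kcal/mol; the calculation in the conductor-like model of acetonitrile gives 24.4 kcal/mol; the two lie 0.2 kcal/mol apart, inside the margin; without the 2.7 kcal/mol of the rule the gap is 2.9 kcal/mol.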